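Groups first, straight off `COC(=O)[C:6]1=[CH:9][C@@H:7]2[C@@H](C3CC3)C[C@H:1]1[O:4][C:3]2=O>>COC(=O)[C:6]1=[CH:1]C[C@H](C2CC2)[CH:7]=[CH:9]1.O=[C:3]=[O:4]`. The methyl ester sits on C6, which is doubly bonded to C9 and singly bonded to C1. C1 carries one hydrogen and O4. C7, the next ring atom past C9, carries one hydrogen and C3, and its other neighbour is a ring carbon with a cyclopropyl group on it. One methylene links that carbon to C1. C3 is a carbonyl carbon with a single bond to O4, which completes a link from C7 through C3 and O4 to C1. The reactant has a six-membered all-carbon ring, and this ester link joins two of its atoms.

Now the step. C7-C3 breaks and C1-O4 breaks. O4-C3 rises to a double bond, and C3 with its two oxygens leaves as carbon dioxide. In the ring, C6-C1 rises to a double bond, C7-C9 rises to a double bond, and C9-C6 drops to a single bond. The six-membered ring of the product has two double bonds, and C1 and C7 each bear just a hydrogen where the ester link stood.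

We have computed 57 reactions of this reaction's class ourselves and counted them into a card (a summary in numbers, counted over reactions of one class); as drawn, each of them is a retro-Diels-Alder loss of carbon dioxide from the bicyclic adduct of a 2-pyrone and an alkene; without exception they start from the adduct of 2-pyrone, methyl 2-pyrone-3-carboxylate or methyl 2-pyrone-5-carboxylate, and a monosubstituted alkene. Measured from the minimum at the reactant end of the path, every barrier here is an electronic energy at ωB97M-V/def2-TZVP//B3LYP-D3(BJ)/def2-SVP in the gas phase. The card's median barrier is 38.5 kcal/mol, and eight of ten of its barriers lie between 35.9 kcal/mol and 39.8 kcal/mol. How far the median of the others carries as an estimate, the members show: left out in turn and given it, they are missed by 1.1 kcal/mol on the mean; for 81% of them it lies within two kcal/mol. This reaction's own estimate, made without it, is 38.5 kcal/mol. This reaction's calculated barrier is 38.3 kcal/mol. The range of eight in ten of the card's barriers has this one inside it. The estimate came out 0.2 kcal/mol too high, a miss smaller than the card's mean error of 1.1 kcal/mol. At the saddle point, for C7-C3 the card's middle eight tenths run from 1.79 Å to 1.84 Å, the card's estimate is 1.83 Å, the calculated length 1.82 Å; for C1-O4 the card's middle eight tenths run from 2.12 Å to 2.19 Å, the card's estimate is 2.14 Å, the calculated length 2.16 Å.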